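The bonds that have to be made and broken can be read off this drawing: `N#Cc1cccc([C:1]2=[C:7](C(F)(F)F)[CH2:4][O:2][C:9](=O)[CH2:6]2)c1>>N#Cc1cccc([C:1]([C:7](C(F)(F)F)=[CH2:4])=[CH2:6])c1.O=[C:9]=[O:2]`. Two bonds break, C6-C9 and C4-O2. What gets made are three double bonds: C6-C1 rises to a double bond, C7-C4 rises to a double bond, and O2-C9 rises to a double bond. C1-C7 drops to a single bond. Let us walk round the six-membered ring of the reactant, `N#Cc1cccc([C:1]2=[C:7](C(F)(F)F)[CH2:4][O:2][C:9](=O)[CH2:6]2)c1`, to see where this leaves the atoms. It runs C1, C7, C4, O2, C9, C6 and back to C1, with the aryl ring and its cyano group on C1 and the trifluoromethyl group on C7. C9 keeps its carbonyl oxygen and stays bonded to O2, so it leaves as carbon dioxide, `O=C=O`. The four carbons C6, C1, C7 and C4 remain as a chain, and that chain is the diene `C=C(C(=C)C(F)(F)F)c1cccc(C#N)c1`.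

As drawn, from left to right, this step is a retro-hetero-Diels-Alder loss of carbon dioxide from a 3,6-dihydro-2-pyranone to a diene.

The saddle point of this step and the minima on both sides were optimised at B3LYP-D3(BJ)/def2-SVP in the gas phase. Every other level we write on the board is a single point on those same structures. How high does the saddle point stand over the reactant? How far does that number differ from level to level? And where do the separated products lie relative to the ring? Barriers are counted from the reactant at its lowest located minimum; unless something else is named they are given in electronic energy, in the gas phase, at B3LYP-D3(BJ)/def2-SVP.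

In the calculation, for the saddle point that carries the ring to the diene and carbon dioxide, keeping the structures of the saddle point and of the minima on both sides as B3LYP-D3(BJ)/def2-SVP gave them, the barrier in electronic energy above the reactant at its lowest located minimum in the gas phase is 38.4 kcal/mol at B3LYP-D3(BJ)/def2-SVP, 38.8 kcal/mol at B3LYP/6-31G(d), 37.3 kcal/mol at B3LYP-D3(BJ)/6-31G(d), 44.8 kcal/mol at M06-2X/6-311+G(d,p), 45.8 kcal/mol at M06-2X/def2-TZVP and 46.3 kcal/mol at ωB97X-D/def2-SVP.

Now the two sides of the step, taken apart from the saddle point. The level that produced the structures has a 2.4 kcal/mol reaction energy in electronic energy between the separate, relaxed molecules of the two sides at B3LYP-D3(BJ)/def2-SVP in the gas phase. Going through the other levels in turn, we write down a -1.1 kcal/mol reaction energy in electronic energy between the separate, relaxed molecules of the two sides at B3LYP/6-31G(d)//B3LYP-D3(BJ)/def2-SVP in the gas phase, then a 3.2 kcal/mol reaction energy in electronic energy between the separate, relaxed molecules of the two sides at B3LYP-D3(BJ)/6-31G(d)//B3LYP-D3(BJ)/def2-SVP in the gas phase. The next pair brings a 0.2 kcal/mol reaction energy in electronic energy between the separate, relaxed molecules of the two sides at M06-2X/6-311+G(d,p)//B3LYP-D3(BJ)/def2-SVP in the gas phase, then a 0.0 kcal/mol reaction energy in electronic energy between the separate, relaxed molecules of the two sides at M06-2X/def2-TZVP//B3LYP-D3(BJ)/def2-SVP in the gas phase. The last entry in this column is a 5.7 kcal/mol reaction energy in electronic energy between the separate, relaxed molecules of the two sides at ωB97X-D/def2-SVP//B3LYP-D3(BJ)/def2-SVP in the gas phase.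

Back to the saddle point, where we hold each level against the level of the structures, in the same order as before. Beginning with the first entry, going from B3LYP-D3(BJ)/def2-SVP to B3LYP/6-31G(d)//B3LYP-D3(BJ)/def2-SVP, in electronic energy in the gas phase, moves the barrier, counted from the reactant at its lowest located minimum, by 0.5 kcal/mol, which counts as about the same. For the next entry, going from B3LYP-D3(BJ)/def2-SVP to B3LYP-D3(BJ)/6-31G(d)//B3LYP-D3(BJ)/def2-SVP, in electronic energy in the gas phase, lowers the barrier, counted from the reactant at its lowest located minimum, by 1.1 kcal/mol. Turning to the third, going from B3LYP-D3(BJ)/def2-SVP to M06-2X/6-311+G(d,p)//B3LYP-D3(BJ)/def2-SVP, in electronic energy in the gas phase, raises the barrier, counted from the reactant at its lowest located minimum, by 6.4 kcal/mol. One entry on, going from B3LYP-D3(BJ)/def2-SVP to M06-2X/def2-TZVP//B3LYP-D3(BJ)/def2-SVP, in electronic energy in the gas phase, raises the barrier, counted from the reactant at its lowest located minimum, by 7.4 kcal/mol. Finally, going from B3LYP-D3(BJ)/def2-SVP to ωB97X-D/def2-SVP//B3LYP-D3(BJ)/def2-SVP, in electronic energy in the gas phase, raises the barrier, counted from the reactant at its lowest located minimum, by 7.9 kcal/mol.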